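Take nothing on trust beyond what is drawn: `C[N:10]=[CH2:6].CN/[C:2]([NH2:4])=[NH+:9]/[NH-:1]>>[H]/[N:4]=[C:2](\NC)[NH:9][NH:1][N:10](C)[CH3:6]`. Start with the imine partner. N10 carries a methyl group and is double-bonded to C6, a methylene end. In the other partner, C2 carries three nitrogens: a methylamino group, the amino nitrogen N4, one of whose hydrogens is H4, and N9, joined to C2 by a double bond. N9 bears a positive formal charge and is joined to N1, which bears a negative one. On the right of the arrow, N1 is joined to N10, so a chain of three nitrogens runs N9, N1, N10. The former H4 now sits on C6, so C6 has become a second methyl group on N10. Two bonds form, N10-N1 and C6-H4, and N4-H4 breaks. C6-N10 drops to a single bond, C2-N4 rises to a double bond, and N9-C2 drops to a single bond. The drawing stops there, and the energy along the path is for the calculation to tell.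

For the accounting, unless something else is named, an energy here is an electronic energy at B3LYP-D3(BJ)/def2-SVP in the gas phase, and a barrier is counted from the complex of the two partners. For the bonds, bond orders are Wiberg bond orders in the IAO basis.

How far does N10 stand from N1, and C6 from H4, and how long is N4-H4 on the reactant side? At 1% of the stretch of the path in which the bonds change the electronic energy at B3LYP-D3(BJ)/def2-SVP in the gas phase is 24.2 kcal/mol above the complex of the two partners, with N10-N1 at 2.27 Å (bond order 0.14), C6-H4 at 1.95 Å (0.05), N4-H4 at 1.02 Å (0.85).

Where does the transition state joining N1 to N10 lie? The transition state lies at 42% of the stretch of the path in which the bonds change. And N10-N1, C6-H4 and N4-H4 at that point? At 42% of the stretch of the path in which the bonds change the electronic energy at B3LYP-D3(BJ)/def2-SVP in the gas phase is 38.0 kcal/mol above the complex of the two partners, with N10-N1 at 1.91 Å (bond order 0.54), C6-H4 at 1.57 Å (0.29), N4-H4 at 1.17 Å (0.59). How does N10-N1 stand there against C6-H4 and N4-H4? N10-N1 is further along than C6-H4 at the transition state, and N10-N1 is further along than N4-H4 at the transition state. With these three bonds in view, how does the transition state stand between the two ends? Judged by how far the bond changes have come, the transition state is early.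

How high does the structure with N10-N1 at that length stand? The calculation finds a 38.0 kcal/mol barrier in electronic energy above the complex of the two partners at B3LYP-D3(BJ)/def2-SVP in the gas phase. Beside it stands a 41.7 kcal/mol barrier in electronic energy above the complex of the two partners at ωB97M-V/def2-TZVP//B3LYP-D3(BJ)/def2-SVP in the gas phase. The path has a single stage.

Further along, where does H4 stand between N4 and C6, and how close has N10 come to N1? At 76% of the stretch of the path in which the bonds change the electronic energy at B3LYP-D3(BJ)/def2-SVP in the gas phase is 4.2 kcal/mol above the complex of the two partners, with N10-N1 at 1.68 Å (bond order 0.88), C6-H4 at 1.10 Å (0.85), N4-H4 at 1.75 Å (0.09). The point at 76% of that stretch is not the path's end: its energy stands 30.0 kcal/mol above the minimum at the product end of the path. The calculation puts the whole step at a reaction energy in electronic energy between the minima at the two ends of the path at B3LYP-D3(BJ)/def2-SVP in the gas phase that comes to -25.8 kcal/mol.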